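`CO[C:3]([O:2][C@H:7](C(C)=O)[CH:8]=[CH2:4])=[CH2:6]`

Let us start with the bonds. C6-C4 forms and O2-C7 breaks. Those are the one bond made and the one bond lost in `CO[C:3]([O:2][C@H:7](C(C)=O)[CH:8]=[CH2:4])=[CH2:6]>>CO[C:3](=[O:2])[CH2:6][CH2:4]/[CH:8]=[CH:7]\C(C)=O`. Around them the drawn structures rearrange: C3-O2 rises to a double bond, C7-C8 rises to a double bond, C6-C3 drops to a single bond, and C8-C4 drops to a single bond.

We read the reactant `CO[C:3]([O:2][C@H:7](C(C)=O)[CH:8]=[CH2:4])=[CH2:6]` along its chain. C6 is the methylene end of the alkene on C3, and C3 also carries the methoxy group and O2. O2 is bonded to C7, which bears the acetyl group and the vinyl group made of C8 and C4. At the saddle point the reacting atoms C6, C3, O2, C7, C8 and C4 form a ring of six atoms, and the optimised shape is a boat, with the acetyl carbonyl group s-cis to the forming C7-C8 double bond. The product `COC(=O)CC/C=C\C(C)=O` is a methyl ester at one end and an enone at the other.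

How high is the saddle point above the reactant, and what does the step give back? Before any energy goes on the board we fix the convention: barriers are counted from the reactant at its lowest located minimum; unless something else is named they are given in electronic energy, in the gas phase, at B3LYP-D3(BJ)/def2-SVP. On its own geometry the calculation finds a barrier in electronic energy above the reactant at its lowest located minimum at B3LYP-D3(BJ)/def2-SVP in the gas phase that comes to 20.9 kcal/mol. Across the step we write a reaction energy in electronic energy between the separate, relaxed molecules of the two sides at B3LYP-D3(BJ)/def2-SVP in the gas phase that comes to -38.7 kcal/mol.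

How does the number differ once we put other levels on these same optimised structures, the saddle point and its minima alike? We begin with the same name minus its dispersion term, where the single points give a barrier in electronic energy above the reactant at its lowest located minimum at B3LYP/def2-SVP//B3LYP-D3(BJ)/def2-SVP in the gas phase that comes to 23.1 kcal/mol. Against the starting value, in electronic energy in the gas phase, the change from B3LYP-D3(BJ)/def2-SVP to B3LYP/def2-SVP//B3LYP-D3(BJ)/def2-SVP raises the barrier, counted from the reactant at its lowest located minimum, by 2.2 kcal/mol.

Next we keep the dispersion term and exchange the basis set, and we get a barrier in electronic energy above the reactant at its lowest located minimum at B3LYP-D3(BJ)/6-31G(d)//B3LYP-D3(BJ)/def2-SVP in the gas phase that comes to 19.3 kcal/mol. Here in electronic energy in the gas phase, the change from B3LYP-D3(BJ)/def2-SVP to B3LYP-D3(BJ)/6-31G(d)//B3LYP-D3(BJ)/def2-SVP lowers the barrier, counted from the reactant at its lowest located minimum, by 1.7 kcal/mol.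

Now another name with the original basis set. In electronic energy in the gas phase, the change from B3LYP-D3(BJ)/def2-SVP to PBE0-D3(BJ)/def2-SVP//B3LYP-D3(BJ)/def2-SVP raises the barrier, counted from the reactant at its lowest located minimum, by 3.6 kcal/mol.

Two levels with the triple-zeta basis set remain. For one of them, in electronic energy in the gas phase, the change from B3LYP-D3(BJ)/def2-SVP to ωB97M-V/def2-TZVP//B3LYP-D3(BJ)/def2-SVP raises the barrier, counted from the reactant at its lowest located minimum, by 7.0 kcal/mol. For the other we write a barrier in electronic energy above the reactant at its lowest located minimum at M06-2X/def2-TZVP//B3LYP-D3(BJ)/def2-SVP in the gas phase that comes to 29.2 kcal/mol.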